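`F[C:2](=[CH2:9])[CH:1]=[O:6].C1CO[CH:7]=[CH:4]C1>>F[C:2]1=[CH:1][O:6][C@@H:7]2OCCC[C@@H:4]2[CH2:9]1`

Of the two new bonds that close the ring, the one from the methylene end of the fluoroacrolein to the ring alkene carbon and the one from the aldehyde oxygen to the alkene carbon beside the ring oxygen, which has come furthest at the transition state?

The unsaturated aldehyde bearing fluorine is `F[C:2](=[CH2:9])[CH:1]=[O:6]`, the cyclic enol ether is `C1CO[CH:7]=[CH:4]C1`, and the fused bicyclic acetal is `F[C:2]1=[CH:1][O:6][C@@H:7]2OCCC[C@@H:4]2[CH2:9]1`. As drawn, C9-C4 forms and O6-C7 forms. The reacting atoms form a ring of six atoms at the exo transition state. For the enal and the enol ether, where the path begins, the two partners lie side by side in one complex.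

Bond by bond, the Wiberg order (IAO basis, at B3LYP-D3(BJ)/def2-SVP) at the reactant end of the path, then at the transition state, then at the product end: C9-C4 0.01, 0.53, 0.99; O6-C7 0.01, 0.21, 0.90; C2-C1 1.01, 1.33, 1.76; C9-C2 1.82, 1.33, 1.02; C1-O6 1.85, 1.54, 1.05; C4-C7 1.77, 1.34, 0.96.

C9-C4 joins two carbons and O6-C7 joins the carbonyl oxygen to the acetal carbon; at the transition state C9-C4, which forms, has gone through 53% of its change in bond order, the most among the bonds that form or break, and O6-C7, which forms, through 23%, the least.

Again reactant end, transition state, product end of the path: the labelled atoms' IAO charges, at B3LYP-D3(BJ)/def2-SVP, in e: C9 -0.30, -0.23, -0.26; C2 0.25, 0.17, 0.21; C1 0.23, 0.13, -0.01; O6 -0.39, -0.47, -0.36; C4 -0.23, -0.20, -0.13; C7 0.05, 0.16, 0.28.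

C1 is the aldehyde carbon, placed between O6 and the carbon that bears fluorine, and among the labelled atoms C1 has become more negative by 0.10 e on the way to the transition state, more than any other. C7 is the alkene carbon attached to the ring oxygen of the enol ether, the carbon that sits between two oxygens in the product, and the largest shift toward positive charge among the labelled atoms on the way to the transition state is C7's: 0.11 e. Of the whole shift in charge on the labelled atoms about half lies before the transition state. Added up over the changing bonds that end at one atom, the Wiberg orders at the reactant end of the path, at the transition state and at the product end come to: C1 (C2-C1 and C1-O6): 2.86, 2.87, 2.81, the same within 0.10 at all three; C7 (O6-C7 and C4-C7): 1.78, 1.55, 1.86, lowest at the transition state.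

For the closure of the new oxygen-containing ring, the calculation finds a barrier in electronic energy above the separated molecules at ωB97M-V/def2-TZVP//B3LYP-D3(BJ)/def2-SVP in the gas phase that comes to 25.4 kcal/mol.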